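What can be read off the drawings before any number is asked for? The first molecule, `CC(C)(C)[N+:8](=[CH2:6])[O-:1]`, has three reacting atoms in a row: a methylene carbon C6, the nitrogen N8, which bears a tert-butyl group and a formal positive charge, and the oxygen O1 with a formal negative charge. The second, `C[C:3]#[CH:5]`, is an alkyne with a methyl group on C3 and a lone hydrogen on C5. The alkyne can meet the three-atom unit in two orientations. On the substituted carbon at carbon path, `CC(C)(C)[N+:8](=[CH2:6])[O-:1].C[C:3]#[CH:5]>>CC(C)(C)[N:8]1[CH2:6][C:3](C)=[CH:5][O:1]1`, C6-C3 forms and O1-C5 forms, which gives `CC1=CON(C(C)(C)C)C1`. On the substituted carbon at oxygen path, `CC(C)(C)[N+:8](=[CH2:6])[O-:1].C[C:3]#[CH:5]>>CC(C)(C)[N:8]1[CH2:6][CH:5]=[C:3](C)[O:1]1`, C6-C5 forms and O1-C3 forms, which gives `CC1=CCN(C(C)(C)C)O1`. In each case the reacting atoms make a ring of five atoms at the transition state.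

What would one say from the structures alone? The forecaster reasoned that the empty orbital of the three-atom unit would be concentrated on C6. It reasoned that the methyl group should push the filled orbital of the alkyne toward C5, so that C6 and C5 should pair up. The forecaster thought that the substituent-free oxygen end would take the methyl-bearing carbon at small cost, while the carbon end beside the tert-butyl group would want the hydrogen end. The forecaster expected that the substituted carbon at oxygen path would have the lower barrier. One methyl group was thought to be a slight perturbation, and the split should then be real but small.

To test this, a convention for the energies has to be known: energies are given in electronic energy at ωB97M-V/def2-TZVP//B3LYP-D3(BJ)/def2-SVP in the gas phase, unless something else is named, and a barrier is counted from the separated molecules. On the ordering, the blind forecast that the substituted carbon at oxygen path would have the lower barrier holds: the barrier in electronic energy above the separated molecules at ωB97M-V/def2-TZVP//B3LYP-D3(BJ)/def2-SVP in the gas phase on the substituted carbon at oxygen path, 13.3 kcal/mol, is lower than that on the substituted carbon at carbon path, 16.2 kcal/mol. As to its size, the blind forecast of 2.0 kcal/mol for the gap by which the substituted carbon at oxygen path would lie below the other, both barriers taken in electronic energy above the separated molecules at ωB97M-V/def2-TZVP//B3LYP-D3(BJ)/def2-SVP in the gas phase, came out 0.9 kcal/mol too small, which counts as a hit. Stated directly, the barrier in electronic energy above the separated molecules at ωB97M-V/def2-TZVP//B3LYP-D3(BJ)/def2-SVP in the gas phase of the substituted carbon at carbon path lies 2.9 kcal/mol above that of the substituted carbon at oxygen path, and the substituted carbon at oxygen path is favoured over the substituted carbon at carbon path, of the paths computed.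

What sets the two saddle points apart? A word on definitions comes before that: bond orders are Wiberg bond orders in the IAO basis and charges are IAO charges, at B3LYP-D3(BJ)/def2-SVP. On their position along the path, the transition state is early in both paths. Several quantities give no handle: the two paths are about the same in the mean share of their change in bond order that the two forming bonds have made and the charge on C6, all at the transition state. How evenly do the bonds change? Here the synchronicity at the transition state of the substituted carbon at carbon path, 0.91, is larger than that at the transition state of the substituted carbon at oxygen path, 0.85. Where does the charge sit on the alkyne carbons? One saddle point carries -0.28 e on C5 at the transition state of the substituted carbon at oxygen path and 0.04 e on C3. The other carries -0.08 e on C3 at the transition state of the substituted carbon at carbon path and -0.17 e on C5. For the oxygen end, the charge on O1 at the transition state of the substituted carbon at carbon path, -0.43 e, is more positive than that at the transition state of the substituted carbon at oxygen path, -0.46 e.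

What of the products? For these, the reaction energy in electronic energy between the separate, relaxed molecules of the two sides at ωB97M-V/def2-TZVP//B3LYP-D3(BJ)/def2-SVP in the gas phase on the substituted carbon at carbon path, -47.1 kcal/mol, is higher than that on the substituted carbon at oxygen path, -50.6 kcal/mol. Does the ordering of the barriers depend on the refined energies? At the level of the geometries themselves, the barrier in electronic energy above the separated molecules at B3LYP-D3(BJ)/def2-SVP in the gas phase on the substituted carbon at carbon path, 11.3 kcal/mol, is higher than that on the substituted carbon at oxygen path, 8.5 kcal/mol.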